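Both paths start from the same four-membered ring, `CC[C@@:6]1(C2CCCC2)[CH2:7][C:3](=O)[O:4]1`, and what differs between them is how that ring comes apart. Around the ring run C6, which bears an ethyl group and a cyclopentyl group, the methylene carbon C7, the carbonyl carbon C3 and the ring oxygen O4. On the loss of carbon dioxide path, C7-C3 breaks and C6-O4 breaks, while C7-C6 rises to a double bond and O4-C3 rises to a double bond. Written out, that path is `CC[C@@:6]1(C2CCCC2)[CH2:7][C:3](=O)[O:4]1>>CC[C:6](C1CCCC1)=[CH2:7].O=[C:3]=[O:4]`. On the loss of a ketene path, C7-C6 breaks and O4-C3 breaks, while C7-C3 rises to a double bond and C6-O4 rises to a double bond. Written out, that path is `CC[C@:6]1(C2CCCC2)[CH2:7][C:3](=O)[O:4]1>>CC[C:6](C1CCCC1)=[O:4].O=[C:3]=[CH2:7]`. The reactants drawn for the two paths are mirror images, but either enantiomer can take either path. The two paths share no breaking bond, yet all four ring bonds change on both. The ethyl and cyclopentyl groups stay on C6 throughout. One path leaves an alkene, `C=C(CC)C1CCCC1`, beside `O=C=O`; the other leaves a ketone, `CCC(=O)C1CCCC1`, beside `C=C=O`.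

What has to be known before anything can be said about this fork? How far have the breaking bonds come at each transition state, and how evenly? Where does the charge sit? How high is each barrier?

Any claim about progress needs a measure, and here charges are IAO charges and bond orders are Wiberg bond orders in the IAO basis, at B3LYP-D3(BJ)/def2-SVP. Take the loss of carbon dioxide path. On average the two breaking bonds stand at 60% of their change in bond order at the transition state of the loss of carbon dioxide path. Does that average hide a difference between the two bonds? C6-O4 is further along than C7-C3 at the transition state of the loss of carbon dioxide path. Now the other path, with its own pair of breaking bonds. On average the two breaking bonds stand at 56% of their change in bond order at the transition state of the loss of a ketene path. And where along each path does the saddle point stand? The transition state is central in both paths.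

Next comes the question of height, and for that the terms have to be fixed as well: what follows is electronic energy at ωB97M-V/def2-TZVP on geometries from B3LYP-D3(BJ)/def2-SVP in the gas phase wherever nothing else is named, with each barrier counted from the reactant at its lowest located minimum. From the loss of carbon dioxide path to the loss of a ketene path the barrier in electronic energy above the reactant at its lowest located minimum at ωB97M-V/def2-TZVP//B3LYP-D3(BJ)/def2-SVP in the gas phase goes up by 19.4 kcal/mol, from 36.6 kcal/mol to 56.0 kcal/mol. In the calculation, the loss of carbon dioxide path is favoured over the loss of a ketene path, of the paths computed. A careful reader will want a second pair of barriers to set beside these: the barrier in electronic energy above the reactant at its lowest located minimum at B3LYP-D3(BJ)/def2-SVP in the gas phase on the loss of carbon dioxide path, 31.9 kcal/mol, is lower than that on the loss of a ketene path, 51.3 kcal/mol. And how do the separated products stand against the reactant? The reaction energy in electronic energy between the separate, relaxed molecules of the two sides at ωB97M-V/def2-TZVP//B3LYP-D3(BJ)/def2-SVP in the gas phase on the loss of carbon dioxide path, -3.7 kcal/mol, is lower than that on the loss of a ketene path, 28.4 kcal/mol.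

What, then, sets the two transition states apart? The evenness of the bond changes is the first thing to check: the synchronicity at the transition state of the loss of carbon dioxide path, 0.61, is smaller than that at the transition state of the loss of a ketene path, 0.80. Then come the charges, taken one atom at a time. The charge on C7 at the transition state of the loss of a ketene path, -0.48 e, is more negative than that at the transition state of the loss of carbon dioxide path, -0.38 e, and the charge on O4 at the transition state of the loss of a ketene path, -0.38 e, is more positive than that at the transition state of the loss of carbon dioxide path, -0.55 e. For the carbonyl carbon, the charge on C3 at the transition state of the loss of a ketene path, 0.46 e, is more negative than that at the transition state of the loss of carbon dioxide path, 0.57 e. The atom that bears the ethyl and cyclopentyl groups remains: the charge on C6 at the transition state of the loss of a ketene path, 0.37 e, is more positive than that at the transition state of the loss of carbon dioxide path, 0.27 e. Does the charge on C6 at the transition state go with the barrier in this pair?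

In this pair the lower barrier in electronic energy above the reactant at its lowest located minimum at ωB97M-V/def2-TZVP//B3LYP-D3(BJ)/def2-SVP in the gas phase goes with the less positive charge on C6 at the transition state.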